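`C[C:8](=[O:4])[C:9](c1ncco1)=[C:2]=[O:5].C[C:3](C(F)(F)F)=[O:10]`

On C8 of this reaction sits a methyl group, on C9 an oxazole ring, and on C3 a methyl group and a trifluoromethyl group: `C[C:8](=[O:4])[C:9](c1ncco1)=[C:2]=[O:5].C[C:3](C(F)(F)F)=[O:10]>>C[C:8]1=[C:9](c2ncco2)[C:2](=[O:5])[O:10][C@@:3](C)(C(F)(F)F)[O:4]1`.

As drawn, from left to right, this step is a [4+2] cycloaddition of an alpha-oxoketene with a carbonyl compound to a 1,3-dioxin-4-one.

What does each molecule bring? The alpha-oxoketene `C[C:8](=[O:4])[C:9](=[C:2]=[O:5])c1ncco1` carries two carbonyl units on C9. One is the ketone unit of C8 and O4. The other is the ketene unit, in which C9 is doubly bonded to C2 and C2 is doubly bonded to O5. The oxazole ring is joined to C9 through the ring carbon that lies between its nitrogen and its oxygen. The carbonyl compound `C[C:3](=[O:10])C(F)(F)F` brings one carbon-oxygen double bond, C3-O10, and C3 bears no hydrogen.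

Which atoms of the two molecules join? O4 of the alpha-oxoketene binds to C3 of the carbonyl compound: O4-C3 forms. O10 binds to the ketene carbon: C2-O10 forms. Two bonds form, and each links one molecule to the other.

What becomes of the double bonds as drawn? O4-C8 drops to a single bond, C3-O10 drops to a single bond, and C9-C2 drops to a single bond. C8-C9, drawn single in the alpha-oxoketene, rises to a double bond. C2-O5 is drawn double on both sides. No bond of the oxazole ring changes.

What is new in the product? `C[C:8]1=[C:9](c2ncco2)[C:2](=[O:5])[O:10][C@@:3](C)(C(F)(F)F)[O:4]1` holds a new six-membered ring. C3 now bears two ring oxygens beside its methyl and trifluoromethyl groups, and it is a stereocentre, drawn as one configuration.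

Both barriers are electronic energies in the gas phase, counted from the complex of the two partners, on geometries from B3LYP-D3(BJ)/def2-SVP. Counted from the separated molecules this step's barrier at B3LYP-D3(BJ)/def2-SVP is 0.4 kcal/mol: the two first bind to a complex 10.3 kcal/mol below them, and it is from that complex that the climb to the saddle point starts; so the barriers here count from it. The depth of the complex is no sharp number here: in a double-zeta basis close partners borrow each other's basis functions, and that lowers both the complex and the transition state by a few kcal/mol against the separated molecules.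

From B3LYP-D3(BJ)/def2-SVP to B3LYP-D3(BJ)/def2-TZVP this step's barrier goes from 10.7 kcal/mol to 12.6 kcal/mol: by +1.9 kcal/mol. Eight of ten of the 248 steps of its class computed alike show a move between +0.8 kcal/mol and +2.4 kcal/mol, with a median of +1.7 kcal/mol: this step lies inside that span. In eight of ten or more of these steps the class's median, added to the barrier at B3LYP-D3(BJ)/def2-SVP, gave the barrier at B3LYP-D3(BJ)/def2-TZVP to within 0.9 kcal/mol: on a next step of the class computed alike allow for that much. For this step the sum is 12.4 kcal/mol and the barrier at B3LYP-D3(BJ)/def2-TZVP 12.6 kcal/mol: 0.2 kcal/mol apart, within the allowance; taken as it is, the barrier at B3LYP-D3(BJ)/def2-SVP misses that at B3LYP-D3(BJ)/def2-TZVP by 1.9 kcal/mol; this step is one of the 248 steps counted.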